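`CC(C)(C)[N+:1](=[CH2:8])[O-:4].CO[C:2]#[CH:3]>>CO[C:2]1=[CH:3][O:4][N:1](C(C)(C)C)[CH2:8]1`

`CC(C)(C)[N+:1](=[CH2:8])[O-:4].C[C:2]#[CH:3]>>CC(C)(C)[N:1]1[CH2:8][C:2](C)=[CH:3][O:4]1`

The two reactions drawn here belong to one class: read from left to right, each is a 1,3-dipolar cycloaddition of a nitrone to an alkyne.

Same nitrone in the methoxy member and the methyl member: N1 carries a tert-butyl group and a formal plus charge, it is double-bonded to the methylene carbon C8, and it holds O4, which has a formal minus charge. The partner in each case is a terminal alkyne, with C3 as the end carbon bearing hydrogen and C2 as the inner carbon. The bond changes are the same for both members. Two bonds form: C8-C2 and O4-C3. So the two ends of the nitrone, C8 and O4, join the two alkyne carbons. No bond breaks as drawn. C8-N1 drops to a single bond, and the C2-C3 triple bond ends as a double bond.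

One group is changed, and it stands on C2: a methoxy group, attached through its oxygen, in the methoxy member, and a methyl group in the methyl member. That puts it directly on a reacting atom, the one that takes the new bond to C8. Each product is a neutral five-membered ring running N1, O4, C3, C2, C8, with the double bond between C2 and C3, the tert-butyl group on N1 and the varied group on C2.

The kind of energy and the level stay the same throughout: electronic energy, at B3LYP-D3(BJ)/def2-SVP; two barriers that lie 1.0 kcal/mol or less apart count as too close to call; the two barriers have the same kind of zero: the separated molecules; the geometries come from the gas phase for both media.

The barriers in the gas phase are 8.7 kcal/mol for the methoxy member and 11.3 kcal/mol for the methyl member, a gap of 2.6 kcal/mol with the methoxy member as the lower.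

The methoxy member's barrier stands at 12.3 kcal/mol and the methyl member's at 14.6 kcal/mol in a conductor-like polarizable continuum model of acetonitrile; the gap is 2.3 kcal/mol, and the lower barrier is the methoxy member's.

The barriers move by +3.6 kcal/mol for the methoxy member and by +3.3 kcal/mol for the methyl member between the gas phase and the conductor-like model of acetonitrile; the gap between the two, counted as the methyl member's barrier less the methoxy member's, changes from +2.6 kcal/mol to +2.3 kcal/mol, by 0.3 kcal/mol.

Among 266 counted pairs that 274 reactions of the class form, a gap moves by 0.4 kcal/mol in the median where a barrier moves by 4.0 kcal/mol (sizes alone), and by 0.8 kcal/mol or less in eight pairs of ten; the order that is called in the gas phase, in 183 pairs, stands in the conductor-like model of acetonitrile in 162, is turned round in 1 and is too close to call in 20; the count takes in this pair too.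

Turning to a further pair of the class, the gap in the conductor-like model of acetonitrile is usually found within 0.8 kcal/mol of the gap in the gas phase; a barrier by itself moves by 4.0 kcal/mol in the median, at least twice as far as a gap (0.4 kcal/mol); these numbers are on the change of medium alone, not on how true the continuum model is.

Worked on this pair: a move of 0.3 kcal/mol, within the allowance of 0.8 kcal/mol; the order of the two holds, with the methoxy member the lower in the gas phase as in the conductor-like model of acetonitrile.

How often such an estimate holds was counted on some computed cases of the class; for further cases it may hold less often.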